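`C=[C:9]=[C:1]([C:8](=C)C)[NH2:2]`

C8-C9 has to be made and C1-C8 has to be broken in `C=[C:9]=[C:1]([C:8](=C)C)[NH2:2]>>C=[C:9]([C-:1]=[NH2+:2])[C:8](=C)C`. A carbon-carbon bond forms, a carbon-carbon bond breaks, a carbon-nitrogen single bond becomes a double bond and a carbon-carbon double bond becomes a single bond: this pattern the step shares with the other members of its class, steps that start from one molecule, all from a public data set, all recomputed at one level. Membership goes by the changing bonds and by which of them share an atom, not by what else the molecule bears; the largest member has 10 non-hydrogen atoms.

The starting molecule is an open-chain allene. A methylene end is double-bonded to C9, and C9 is double-bonded to C1, which makes C9 the middle carbon of the allene, with two neighbours and no hydrogen. C1 carries the amino group through N2, and it also carries C8. C8 bears a methylene end through a double bond and a methyl group through a single bond. On the left of the arrow C8 is attached to C1; on the right it is attached to C9. C1-C9 drops to a single bond, and C1-N2 rises to a double bond. What is new in the product is a C9 with three carbon neighbours and a C1 with two neighbours, C9 and N2, and a pair of formal charges: negative on C1 and positive on N2. Neither molecule has a ring as drawn. At the saddle point, C1, C8 and C9 form a three-membered ring, and N2 lies outside it.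

In this class one molecule passes through the saddle point; level, geometries and harmonic frequencies: B3LYP-D3(BJ)/def2-SVP; an ideal gas, 298.15 K, 1 atm; barriers count from the minimum at the reactant end of the path. Three terms lead from the electronic barrier to the free energy of activation: zero-point energy, thermal enthalpy, and minus the temperature times the entropy, each as a change. A correction of -2.1 kcal/mol leads from this step's barrier of 57.2 kcal/mol in electronic energy to 55.1 kcal/mol in free energy. Among 110 steps of this class the correction runs from -2.5 kcal/mol to -0.8 kcal/mol in four cases of five, with -1.6 kcal/mol as its median; the step told here lies inside that range. With only the electronic barrier of a further step in hand: take off 1.6 kcal/mol, keep 0.9 kcal/mol as margin; at least four of five counted steps lay inside. Applied here the rule yields 55.6 kcal/mol, the calculation 55.1 kcal/mol; that leaves 0.5 kcal/mol, which is inside the margin.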